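The 1,3-dioxolan-2-yl member is drawn as `C1COC([C@H:1]2[CH:2]=[CH:7][S:5]2)O1>>C1COC(/[CH:1]=[CH:2]/[CH:7]=[S:5])O1`, and the 4-fluorophenyl member as `Fc1ccc([C@H:1]2[CH:2]=[CH:7][S:5]2)cc1>>Fc1ccc(/[CH:1]=[CH:2]/[CH:7]=[S:5])cc1`. The pair shown is made of two reactions of a single class: from left to right as drawn, a four-electron ring opening of a 2H-thiete each time.

In both reactions the same four atoms carry the change: C1, C2, C7 and S5. On each left-hand side these atoms form a four-membered ring, closed by S5-C1, with C7-C2 as its double bond and with a hydrogen and the varied group on C1. On each right-hand side stands an open chain running C1, C2, C7, S5, with S5 at its end and one hydrogen on each of the three carbons. S5-C1 breaks, and the ring is gone; the drawing shows no new connection between atoms. S5-C7 rises to a double bond. C2-C1 rises to a double bond. C7-C2 drops to a single bond. The one group changed from one member to the other is the substituent on C1. In the 1,3-dioxolan-2-yl member it is a five-membered ring with two oxygens, joined to C1 through the carbon between those oxygens. In the 4-fluorophenyl member it is a benzene ring with a fluorine para to the carbon joined to C1. On both sides of each reaction the group sits directly on C1, an atom whose bonds change.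

A difference of 1.0 kcal/mol or less is too close to call; above that, the lower reaction energy is the more negative or less positive one; reactants and products keep the structures optimised at B3LYP-D3(BJ)/def2-SVP, at whichever level their energy is computed; both reaction energies are defined alike: the difference between the reactant and the product, each at its lowest located minimum, with the left-hand side subtracted; gas phase and electronic energy are common to the four reaction energies. For the reaction energy at B3LYP-D3(BJ)/def2-SVP the calculation returns -8.1 kcal/mol for the 1,3-dioxolan-2-yl member and -14.7 kcal/mol for the 4-fluorophenyl member: the 4-fluorophenyl member is lower in reaction energy by 6.6 kcal/mol. At ωB97M-V/def2-TZVP the reaction energy of the 1,3-dioxolan-2-yl member is -2.5 kcal/mol and that of the 4-fluorophenyl member -7.1 kcal/mol; the 4-fluorophenyl member's reaction energy is the lower of the two, by 4.6 kcal/mol. The difference, the 4-fluorophenyl member's reaction energy less the 1,3-dioxolan-2-yl member's, is itself a reaction energy: that of a formal exchange, the 4-fluorophenyl member's reaction run forwards and the 1,3-dioxolan-2-yl member's run backwards. The step from B3LYP-D3(BJ)/def2-SVP to ωB97M-V/def2-TZVP changes the reaction energy of the 1,3-dioxolan-2-yl member by +5.6 kcal/mol and that of the 4-fluorophenyl member by +7.6 kcal/mol; the difference between the two changes by 2.0 kcal/mol, from -6.6 kcal/mol to -4.6 kcal/mol. In this class, where 54 pairs of 45 reactions are counted, signs aside, the median is 6.2 kcal/mol for a reaction energy's shift and 1.0 kcal/mol for a difference's change, and 1.8 kcal/mol bounds the change in eight pairs out of ten; for the 40 pairs that can be ranked at B3LYP-D3(BJ)/def2-SVP, the ranking at ωB97M-V/def2-TZVP is the same in 35, reversed in none and too close to call in 5; that count includes this pair. For one more pair from the class, estimate the difference at ωB97M-V/def2-TZVP by the one at B3LYP-D3(BJ)/def2-SVP; eight times out of ten the two lie within 1.8 kcal/mol; the ranking is kept in 35 of 40 ranked pairs; single reaction energies are shifted at least twice as much, 6.2 kcal/mol against 1.0 kcal/mol in the median; the 1.8 kcal/mol reflects how the differences scatter, not how accurate either level is. This pair's own difference changes by 2.0 kcal/mol between the two settings, outside the rule's 1.8 kcal/mol; the ranking is the same both times: the 4-fluorophenyl member lies lower at B3LYP-D3(BJ)/def2-SVP and at ωB97M-V/def2-TZVP.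

How often such an estimate holds was counted on some computed cases of the class; for further cases it may hold less often.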